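At the reactant end of the path every atom is bonded as on the left of this scheme: `COC(=O)[C:2](C#N)=[N+:3]=[N-:7].CCC[C:1]#[N:9]>>CCC[C:1]1=[N:9][N:7]=[N:3][C@@:2]1(C#N)C(=O)OC`. The step drawn here, read from left to right, is a 1,3-dipolar cycloaddition of a diazo compound to a cyano group.

In the diazo compound, `COC(=O)[C:2](C#N)=[N+:3]=[N-:7]`, C2 carries an ester group and a cyano group, and a double bond joins it to N3. A second double bond joins N3 to the terminal N7. N3 bears a formal positive charge and N7 a formal negative charge. In the other partner, `CCC[C:1]#[N:9]`, C1 carries a propyl chain and a triple bond joins it to N9.

The drawn product, `CCC[C:1]1=[N:9][N:7]=[N:3][C@@:2]1(C#N)C(=O)OC`, holds a ring of five atoms, running from C1 through N9, N7, N3 and C2 and back to C1. Two bonds form: C2-C1 joins the two carbon atoms, and N7-N9 joins the two nitrogen atoms at the ends of the reacting chains. C2-N3 drops to a single bond. C1-N9 is drawn triple on the left and double on the right, while N3-N7 is drawn double on both sides. Neither N3 nor N7 carries a formal charge in the product. The ester group and the cyano group stay on C2, and the propyl chain stays on C1.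

The drawings leave open what only a calculation can supply: where the transition state lies on the path, how high the barrier is, and how far the bond changes have come there. Two conventions apply to the numbers. What follows is electronic energy at B3LYP-D3(BJ)/def2-SVP in the gas phase, with each barrier counted from the complex of the two partners, wherever nothing else is named. Throughout, by bond order is meant the Wiberg bond order in the IAO basis. The path runs in one stage.

Where does the transition state lie? The transition state lies at 48% of the stretch of the path in which the bonds change.

What lengths and bond orders do C2-C1 and N7-N9 have at that place? The point at 48% of the stretch of the path in which the bonds change has an electronic energy at B3LYP-D3(BJ)/def2-SVP in the gas phase of 34.5 kcal/mol above the complex of the two partners, with 1.98 Å for C2-C1 (bond order 0.45), 2.04 Å for N7-N9 (0.42).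

How high does the transition state stand? The calculation arrives at a 34.5 kcal/mol barrier at B3LYP-D3(BJ)/def2-SVP in the gas phase, in electronic energy, above the complex of the two partners. Beside it comes a 36.6 kcal/mol barrier at ωB97M-V/def2-TZVP//B3LYP-D3(BJ)/def2-SVP in the gas phase, in electronic energy, above the complex of the two partners.

How far have the bond changes come at this transition state? Judged by how far the bond changes have come at the transition state, 44% on average (under 40% early, over 60% late), the transition state is central; the per cent of the stretch says where it lies on the way, which is another measure.

What lengths and bond orders do C2-C1 and N7-N9 reach toward the close of the stretch? The point at 97% of the stretch of the path in which the bonds change has an electronic energy at B3LYP-D3(BJ)/def2-SVP in the gas phase of 18.0 kcal/mol above the complex of the two partners, with 1.56 Å for C2-C1 (bond order 0.90), 1.54 Å for N7-N9 (0.95).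

The point at 97% of that stretch is not the path's end: its energy stands 3.9 kcal/mol above the minimum at the product end of the path. The step as drawn carries a 14.1 kcal/mol reaction energy at B3LYP-D3(BJ)/def2-SVP in the gas phase, in electronic energy, between the minima at the two ends of the path.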